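The bonds to be broken and made in `CO[C@H:9]1[CH:3]=[C:5](Cl)[C:7]1=O>>CO/[CH:9]=[CH:3]/[C:5](Cl)=[C:7]=O` are these: C7-C9 breaks, C7-C5 rises to a double bond, C3-C9 rises to a double bond, and C5-C3 drops to a single bond. No pair of atoms that stands apart on the left is joined on the right. Reactant and product are isomers: no atom enters or leaves.

On the left stands a four-membered ring with a ketone carbonyl in it. C9 carries the methoxy group and one hydrogen, and it is the one stereocentre of the reactant. C5 carries the chlorine, C3 carries a hydrogen, and C7 carries the carbonyl oxygen. On the right the ring is gone. An open chain of four carbons runs from C9 through C3 and C5 to C7, and C7 now has two double bonds, one to C5 and one to its oxygen. The drawing places the methoxy group and C5 trans across C3-C9, and C9 is no longer a stereocentre. Each substituent stays on the carbon that bore it on the left.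

The step drawn here, read from left to right, is an electrocyclic ring opening of a cyclobutenone to a vinylketene.

What the drawing leaves open can be put as questions. How high is the barrier on the way from the ring to the open chain? Where, within the change of the bonds, does the transition state lie? How many stages does the path have? And how do the two ends compare in energy?

Two conventions come in at this point. What follows is electronic energy at B3LYP-D3(BJ)/def2-SVP in the gas phase wherever nothing else is named, with each barrier counted from the minimum at the reactant end of the path. Also, the bond orders are of Wiberg's kind, in the IAO basis. Of the four bonds named above, C7-C9 is the one traced here by its length and its bond order, together with the energy of the whole molecule.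

The place to look at is the ring bond C7-C9, near the start of the stretch.

5% into the stretch of the path in which the bonds change, the electronic energy at B3LYP-D3(BJ)/def2-SVP in the gas phase stands at 7.3 kcal/mol above the minimum at the reactant end of the path; C7-C9 is 1.66 Å long (bond order 0.82).

The eye now moves up the climb to the saddle point. Where on the stretch does it stand?

The transition state comes at 53% of the stretch of the path in which the bonds change, and judged by how far the bond changes have come, the transition state is central.

What does the breaking bond look like at that saddle point?

53% into the stretch of the path in which the bonds change, the electronic energy at B3LYP-D3(BJ)/def2-SVP in the gas phase stands at 21.7 kcal/mol above the minimum at the reactant end of the path; C7-C9 is 2.12 Å long (bond order 0.39).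

The breaking bond also has a midpoint of its own, which can be placed on the same stretch.

C7-C9 is half changed at 49% of the stretch of the path in which the bonds change.

How high, then, is the saddle point for the step as a whole? The step carries a barrier in electronic energy above the minimum at the reactant end of the path at B3LYP-D3(BJ)/def2-SVP in the gas phase that comes to 21.7 kcal/mol. Beside it stands a barrier in electronic energy above the minimum at the reactant end of the path at ωB97M-V/def2-TZVP//B3LYP-D3(BJ)/def2-SVP in the gas phase that comes to 26.5 kcal/mol.

And how many stages does the path have between its two minima?

The path has a single stage.

Beyond the saddle point the eye returns to the two carbons of the broken ring bond, C7 and C9, and to the energy of the molecule at that place.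

75% into the stretch of the path in which the bonds change, the electronic energy at B3LYP-D3(BJ)/def2-SVP in the gas phase stands at 15.5 kcal/mol above the minimum at the reactant end of the path; C7-C9 is 2.36 Å long (bond order 0.15). At 75% of that stretch the path is not yet at its end: the energy there lies 17.7 kcal/mol above the minimum at the product end of the path. For the whole step the calculation finds a -2.2 kcal/mol reaction energy in electronic energy between the minima at the two ends of the path at B3LYP-D3(BJ)/def2-SVP in the gas phase.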